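`c1ccc([C:3]#[N+:7][S-:2])cc1.Cl[C:5]#[CH:1]>>Cl[c:5]1[c:3](-c2ccccc2)[n:7][s:2][cH:1]1`

`c1ccc([C:3]#[N+:7][S-:2])cc1.COC[C:5]#[CH:1]>>COC[c:5]1[c:3](-c2ccccc2)[n:7][s:2][cH:1]1`

As drawn, from left to right, either reaction is a 1,3-dipolar cycloaddition of a nitrile sulfide to an alkyne.

The single change sits on the alkyne: the chloro member has a chlorine atom on C5, and the methoxymethyl member has a methoxymethyl group there, bound to C5 through its methylene carbon, with the oxygen two bonds away from C5. The other alkyne carbon, C1, carries a hydrogen in both members. The partner is the same molecule in both reactions, a nitrile sulfide with a phenyl ring on C3; C3 is triple-bonded to N7, N7 carries a positive charge, and S2 carries a negative charge. In both reactions two bonds form, C3-C5 and S2-C1, and no bond breaks as drawn. C3-N7 and C5-C1 are drawn triple in the reactants and stand as ring bonds in the products. The changed group stands directly on C5, an end of the new C3-C5 bond. Each product is a five-membered ring of three carbons, a nitrogen and a sulfur, with the nitrogen and sulfur bonded to each other. The phenyl ring stays on C3, next to the changed group on C5, and C1 keeps its hydrogen beside S2.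

The energies in both media rest on the geometries optimised in the gas phase; either member's barrier starts from the separated molecules; all barriers here are electronic energies from one level, B3LYP-D3(BJ)/def2-SVP; gaps of 1.0 kcal/mol or less are left uncalled.

In the gas phase the barrier is 8.6 kcal/mol for the chloro member and 7.1 kcal/mol for the methoxymethyl member: the methoxymethyl member has the lower barrier, by 1.5 kcal/mol.

In a conductor-like polarizable continuum model of acetonitrile one finds a barrier of 11.0 kcal/mol for the chloro member and of 9.3 kcal/mol for the methoxymethyl member; the gap is 1.7 kcal/mol, and the lower barrier is the methoxymethyl member's.

The change from the gas phase to the conductor-like model of acetonitrile moves the chloro member's barrier by +2.4 kcal/mol and the methoxymethyl member's by +2.2 kcal/mol; the methoxymethyl member's barrier less the chloro member's makes a gap of -1.5 kcal/mol before the change and of -1.7 kcal/mol after, a move of 0.2 kcal/mol.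

Over 383 counted pairs, made of 291 reactions of this class, a gap moves by 0.2 kcal/mol in the median where a barrier moves by 2.4 kcal/mol (sizes alone), and by 0.6 kcal/mol or less in eight pairs of ten; where the gap is called in the gas phase, in 134 pairs, the order holds in the conductor-like model of acetonitrile in 101, turns in none and is too close to call in 33; this pair is among those counted.

With a further pair of the class in view, the gap in the conductor-like model of acetonitrile is estimated as the gap in the gas phase, plus or minus 0.6 kcal/mol in eight cases of ten; a single barrier is another matter: its median move, 2.4 kcal/mol, is at least twice the gap's, 0.2 kcal/mol; the 0.6 kcal/mol comes from the spread of the gaps' moves and says nothing of the error of the continuum model.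

With 0.2 kcal/mol, the move of this pair's gap lies within the allowance of 0.6 kcal/mol; the order of the two holds, with the methoxymethyl member the lower in the gas phase as in the conductor-like model of acetonitrile.

How often such an estimate holds was counted on some computed cases of the class; for further cases it may hold less often.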